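`C1CC1[C@H:4]1[N:5]=[CH:2][CH2:1]1`

The one group that differs sits on C4, itself a reacting atom: it is a cyclopropyl group in `[CH:2]1=[N:5][C@H:4](C2CC2)[CH2:1]1` and a 4-fluorophenyl group in `Fc1ccc([C@@H:4]2[CH2:1][CH:2]=[N:5]2)cc1`. Each molecule is a four-membered ring holding one nitrogen. C4 is bonded to N5 and to C1, a methylene carbon, and N5 is joined by a double bond to C2. In the step C1-C4 breaks and the ring opens. C1-C2 rises to a double bond, N5-C4 rises to a double bond, and C2-N5 drops to a single bond. The varied group stands on an atom that loses a bond.

What should a group in this position do to the barrier? The forecaster reasoned that the transition state would place developing pi character directly on C4. The forecaster argued that anything able to conjugate with C4 should lower the barrier. The forecaster expected the aryl ring of the 4-fluorophenyl group to delocalize the partial radical or zwitterionic character of the stretching bond with ease. The cyclopropyl group should also help through its bent ring bonds, but its capacity was thought to be smaller than that of an aryl ring. The forecaster expected the 4-fluorophenyl member to open with the lower barrier, and it also guessed the size of the gap.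

What follows is electronic energy at ωB97M-V/def2-TZVP on geometries from B3LYP-D3(BJ)/def2-SVP in the gas phase wherever nothing else is named, with each barrier counted from the reactant at its lowest located minimum. As to the order of the two members, the blind forecast that the 4-fluorophenyl member would have the lower barrier holds: the barrier in electronic energy above the reactant at its lowest located minimum at ωB97M-V/def2-TZVP//B3LYP-D3(BJ)/def2-SVP in the gas phase for the 4-fluorophenyl member, 29.4 kcal/mol, is lower than that for the cyclopropyl member, 32.5 kcal/mol. The blind forecast of 2.0 kcal/mol for the gap by which the 4-fluorophenyl member would lie below the other, both barriers taken in electronic energy above the reactant at its lowest located minimum at ωB97M-V/def2-TZVP//B3LYP-D3(BJ)/def2-SVP in the gas phase, came out 1.1 kcal/mol too small, which counts as a hit. Going from the 4-fluorophenyl member to the cyclopropyl member, the barrier in electronic energy above the reactant at its lowest located minimum at ωB97M-V/def2-TZVP//B3LYP-D3(BJ)/def2-SVP in the gas phase of the cyclopropyl member lies 3.1 kcal/mol above that of the 4-fluorophenyl member.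

What does the transition state of each member look like? The charges are IAO charges and the bond orders are of Wiberg's kind, in the IAO basis, at B3LYP-D3(BJ)/def2-SVP. The bond to ask about next is C1-C4, the one that breaks at the carbon carrying the group. The two members are about the same in the C1-C4 distance and the charge on C1, all at the transition state. As for the position of the saddle point along the path, the transition state is central in both members. Next comes the charge on C4, the atom that carries the group. The charge on C4 at the transition state of the cyclopropyl member, 0.06 e, is more positive than that at the transition state of the 4-fluorophenyl member, 0.03 e.

Where does each step end? Both openings give an open chain, `C=C/N=C/C1CC1` from the cyclopropyl member and `C=C/N=C/c1ccc(F)cc1` from the 4-fluorophenyl member. The reaction energy in electronic energy between the separate, relaxed molecules of the two sides at ωB97M-V/def2-TZVP//B3LYP-D3(BJ)/def2-SVP in the gas phase for the cyclopropyl member, -7.3 kcal/mol, is higher than that for the 4-fluorophenyl member, -9.6 kcal/mol.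

How far does the gap between the barriers hang on the method? The barrier in electronic energy above the reactant at its lowest located minimum at B3LYP-D3(BJ)/def2-SVP in the gas phase for the cyclopropyl member, 30.1 kcal/mol, is higher than that for the 4-fluorophenyl member, 25.5 kcal/mol.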